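Bonds to make and break in `CC[C:5](=[CH2:9])[C:4](=[OH+])/[CH:6]=[CH:8]/C(F)(F)F>>CC[C+:5]1[CH2:9][C@@H:8](C(F)(F)F)[CH:6]=[C:4]1O`: C9-C8 has to be made, no bond is lost outright, and C9-C5, C6-C8 and C4-C6 each change order. The step drawn here, read from left to right, is a Nazarov cyclisation.

One molecule goes in and one comes out, with the same atoms on each side and a net charge of plus one on each side. The reactant is a ketone protonated on oxygen: C4 carries that oxygen, drawn double to it, and the oxygen holds a hydrogen and the formal positive charge. C4 has two carbon arms. One arm starts at C5, which carries an ethyl group and is double-bonded to C9, a bare methylene end. The other arm starts at C6, which bears one hydrogen and is double-bonded to C8. C8 bears one hydrogen and the trifluoromethyl group, and the double bond C6-C8 is drawn trans, with C4 and the trifluoromethyl group on opposite sides. Read along the chain C9, C5, C4, C6, C8: five carbons, with C4 in the middle and the two alkene ends at C9 and C8.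

C9-C8 forms between those two ends, so a five-membered ring closes, made of C4, C5, C9, C8 and C6. C9-C5 drops to a single bond, C6-C8 drops to a single bond, and C4-C6 rises to a double bond. In the product the oxygen on C4 is a neutral hydroxyl group, the formal positive charge stands on C5, which keeps its ethyl group, and C8 is a stereocentre, drawn with one defined configuration.

The geometries come from B3LYP-D3(BJ)/def2-SVP; the barriers, electronic energies in the gas phase, count from the reactant at its lowest located minimum. From B3LYP/def2-SVP to B3LYP-D3(BJ)/def2-SVP this step's barrier goes from 18.6 kcal/mol to 17.0 kcal/mol: by -1.6 kcal/mol. Eight of ten of the 133 steps of its class computed alike show a move between -2.2 kcal/mol and -0.6 kcal/mol, with a median of -1.4 kcal/mol: this step lies inside that span. Add the class's median to a barrier at B3LYP/def2-SVP: in eight of ten or more of these steps the sum lay within 0.8 kcal/mol of the barrier at B3LYP-D3(BJ)/def2-SVP; on a next step of the class allow for as much. For this step too the sum came within the allowance: 17.2 kcal/mol, 0.2 kcal/mol from its barrier at B3LYP-D3(BJ)/def2-SVP; without the median added the miss is 1.6 kcal/mol; this step is itself among the 133 steps counted.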